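How far can you move the barrier of one cycloaddition by changing a single group on one ring carbon, and what else moves with it?

Begin with what you can read off the drawing. Here is the bromo member in full: `Br[c:8]1o[cH:7][cH:6][cH:2]1.N#C[C:9](C#N)=[CH2:1]>>N#C[C:9]1(C#N)[C@@H:7]2O[C@@:8](Br)([CH:2]=[CH:6]2)[CH2:1]1`. You have a five-membered ring of four carbons and one oxygen. C8 and C7 are the two carbons joined to that oxygen, C2 is the neighbour of C8, and C6 is the neighbour of C7. The partner is `[CH2:1]=[C:9](C#N)C#N`, an alkene with a methylene end, C1, and a second carbon, C9, that bears two cyano groups.

Which bonds have to change? Two new bonds form, C8-C1 and C7-C9, and none breaks. C1-C9 drops to a single bond. Inside the ring, C8-C2 and C6-C7 drop to single bonds, and C2-C6 rises to a double bond. Which end of the alkene meets which ring carbon? Read the product, `N#C[C:9]1(C#N)[CH2:1][C@:8]2(Br)[CH:2]=[CH:6][C@H:7]1O2`: the methylene carbon C1 is bonded to C8, and C9, with its two cyano groups, is bonded to C7. The product holds a six-membered carbon ring of C8, C1, C9, C7, C6 and C2, and the oxygen spans it as a bridge between C8 and C7. All of this is shared by every member. At the transition state of each, the reacting atoms form a ring of six atoms.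

What differs, then? Just the group on C8. That carbon is itself one of the atoms taking up a new bond, and in the product it carries four neighbours: the bridging oxygen, C2, C1 and the varied group. The varied group therefore sits directly on a reacting atom, whereas C7, across the oxygen, carries a hydrogen in every member.

You can sort the five by the atom that touches the ring. `Brc1ccco1` and `Clc1ccco1` carry a halogen there, the bromo and the chloro group. `CSc1ccco1` and `COc1ccco1` hold a methyl group through one linking atom, sulfur in the methylthio member and oxygen in the methoxy member. `CCc1ccco1` has the ethyl group, joined through carbon.

Keep these questions in mind. How high is each barrier? What is the reaction energy of each member? How far have the two new bonds come at the transition state, and how evenly?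

Take the heights now. In what comes, energies are given in electronic energy at ωB97M-V/def2-TZVP//B3LYP-D3(BJ)/def2-SVP in the gas phase, unless something else is named, and a barrier is counted from the separated molecules. Start with the halogen pair: in the calculation, the barrier in electronic energy above the separated molecules at ωB97M-V/def2-TZVP//B3LYP-D3(BJ)/def2-SVP in the gas phase for the bromo member, 13.1 kcal/mol, and that for the chloro member, 13.2 kcal/mol, are about the same. Next comes a 12.7 kcal/mol barrier in electronic energy above the separated molecules at ωB97M-V/def2-TZVP//B3LYP-D3(BJ)/def2-SVP in the gas phase for the methylthio member. For the remaining pair, the barrier in electronic energy above the separated molecules at ωB97M-V/def2-TZVP//B3LYP-D3(BJ)/def2-SVP in the gas phase for the methoxy member, 11.8 kcal/mol, is higher than that for the ethyl member, 10.7 kcal/mol. The whole set spans a range of 2.5 kcal/mol between the lowest and the highest value of the barrier in electronic energy above the separated molecules at ωB97M-V/def2-TZVP//B3LYP-D3(BJ)/def2-SVP in the gas phase in the series.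

Does the reaction energy change along with the barrier? Take the members in the order you have just met. The calculation gives a reaction energy of -15.4 kcal/mol in electronic energy between the separate, relaxed molecules of the two sides at ωB97M-V/def2-TZVP//B3LYP-D3(BJ)/def2-SVP in the gas phase for the bromo member. Beside it stands a reaction energy of -15.5 kcal/mol in electronic energy between the separate, relaxed molecules of the two sides at ωB97M-V/def2-TZVP//B3LYP-D3(BJ)/def2-SVP in the gas phase for the chloro member. Then comes a reaction energy of -14.4 kcal/mol in electronic energy between the separate, relaxed molecules of the two sides at ωB97M-V/def2-TZVP//B3LYP-D3(BJ)/def2-SVP in the gas phase for the methylthio member. Next you meet a reaction energy of -15.1 kcal/mol in electronic energy between the separate, relaxed molecules of the two sides at ωB97M-V/def2-TZVP//B3LYP-D3(BJ)/def2-SVP in the gas phase for the ethyl member. And for the remaining ring you have a reaction energy of -17.4 kcal/mol in electronic energy between the separate, relaxed molecules of the two sides at ωB97M-V/def2-TZVP//B3LYP-D3(BJ)/def2-SVP in the gas phase for the methoxy member.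

Now look inside the transition state. Bond orders are Wiberg bond orders in the IAO basis, at B3LYP-D3(BJ)/def2-SVP. Where does the saddle point stand between the two sides? The transition state is central in all five members.

How evenly do C8-C1 and C7-C9 change across the five? In rising order of the synchronicity at the transition state: the ethyl member, 0.51, and the bromo member, 0.54, and the chloro member, 0.55, and the methylthio member, 0.56, about the same; the methoxy member, 0.62.

Which of the two new bonds has come further? Start with the halogen pair again. C8-C1 is further along than C7-C9 at the transition state of the bromo member. C8-C1 has covered 60% of the way to its product bond order at the transition state of the bromo member, and C7-C9 has covered 22% of the way to its product bond order. Its partner in that pair gives you this: at the transition state of the chloro member, C8-C1 is further along than C7-C9. C8-C1 has covered 60% of the way to its product bond order at the transition state of the chloro member, and C7-C9 has covered 23% of the way to its product bond order.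

Now the ethyl member, with carbon on the ring. At the transition state of the ethyl member, C7-C9 is less advanced than C8-C1. C8-C1 has covered 62% of the way to its product bond order at the transition state of the ethyl member, and C7-C9 has covered 22% of the way to its product bond order.

Finally, the methoxy member, with its oxygen on C8. At the transition state of the methoxy member, C8-C1 is further along than C7-C9. C8-C1 has covered 59% of the way to its product bond order at the transition state of the methoxy member, and C7-C9 has covered 26% of the way to its product bond order. On average the two forming bonds stand at 42% of their change in bond order.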